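The ring in which the bonds change has five atoms, and all of them stand in the reaction as drawn: `COC(=O)[C:6](C)=[N+:7]=[N-:8].C[C:5]#[C:1]C=O>>COC(=O)[C@@:6]1(C)[N:7]=[N:8][C:1](C=O)=[C:5]1C`. They are C6, N7 and N8 of the first molecule, and C1 and C5 of the second. C6 carries a methyl group and an ester group, C5 a methyl group, and C1 an aldehyde group.

Which bonds change? C6-C5 and N8-C1 form in this step. C6-N7 drops to a single bond, and the triple bond C5-C1 on the left stands as a double bond in the ring on the right. The step drawn here, read from left to right, is a 1,3-dipolar cycloaddition of a diazo compound to an alkyne.

How high is the barrier of this step? Which kind of energy is meant, and from which point is the count taken? The level is ωB97M-V/def2-TZVP//B3LYP-D3(BJ)/def2-SVP in the gas phase, the energies are given in electronic energy and a barrier is counted from the separated molecules, unless something else is named. The calculation gives a 15.0 kcal/mol barrier above the separated molecules, in electronic energy at ωB97M-V/def2-TZVP//B3LYP-D3(BJ)/def2-SVP in the gas phase.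

What do the vibrations of the molecules do to this number? Zero-point energy is the vibrational energy that a molecule keeps even in its lowest state. With that term the step has a 16.2 kcal/mol barrier above the separated molecules, in electronic energy with zero-point energy at ωB97M-V/def2-TZVP//B3LYP-D3(BJ)/def2-SVP in the gas phase.

The next kind of energy is enthalpy, and there the step has a 15.5 kcal/mol barrier above the separated molecules, in enthalpy at ωB97M-V/def2-TZVP//B3LYP-D3(BJ)/def2-SVP in the gas phase.

How does the barrier read in free energy? The answer is a 30.2 kcal/mol barrier above the separated molecules, in free energy (harmonic, 1 atm) at ωB97M-V/def2-TZVP//B3LYP-D3(BJ)/def2-SVP in the gas phase. Does the treatment of the low modes move that value? The step has a 30.2 kcal/mol barrier above the separated molecules, in free energy (low modes after Grimme, 1 atm) at ωB97M-V/def2-TZVP//B3LYP-D3(BJ)/def2-SVP in the gas phase. And the standard state? Two values belong here: a 28.3 kcal/mol barrier above the separated molecules, in free energy (harmonic, 1 M) at ωB97M-V/def2-TZVP//B3LYP-D3(BJ)/def2-SVP in the gas phase, and a 28.3 kcal/mol barrier above the separated molecules, in free energy (low modes after Grimme, 1 M) at ωB97M-V/def2-TZVP//B3LYP-D3(BJ)/def2-SVP in the gas phase.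

Is there another place to start the count? The step also has a 21.8 kcal/mol barrier above the complex of the two partners, in electronic energy at ωB97M-V/def2-TZVP//B3LYP-D3(BJ)/def2-SVP in the gas phase. In free energy it has a 25.7 kcal/mol barrier above the complex of the two partners, in free energy (harmonic, 1 M) at ωB97M-V/def2-TZVP//B3LYP-D3(BJ)/def2-SVP in the gas phase.

How far apart do the two starting points lie? Counted from the complex of the two partners the barrier in electronic energy at B3LYP-D3(BJ)/def2-SVP in the gas phase is 9.5 kcal/mol higher than counted from the separated molecules. The depth of the complex is no sharp number here: in a double-zeta basis close partners borrow each other's basis functions, and that lowers both the complex and the transition state by a few kcal/mol against the separated molecules.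

Where does the step lead? Its end is the ring `COC(=O)[C@@]1(C)N=NC(C=O)=C1C`. The step has a reaction energy of -41.8 kcal/mol between the minima at the two ends of the path, in electronic energy at ωB97M-V/def2-TZVP//B3LYP-D3(BJ)/def2-SVP in the gas phase. The calculation finds a reaction energy of -35.5 kcal/mol between the minima at the two ends of the path, in electronic energy at B3LYP-D3(BJ)/def2-SVP in the gas phase.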